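What could the forecaster see? It had the structures, the bonds that change, the level and the medium, and it had no number of the calculation. The step as drawn is `CC(C)/[CH:5]=[S+:6]/[O-:9].CC(C)O[CH:4]=[CH2:7]>>CC(C)O[C@H:4]1[C@@H:5](C(C)C)[S:6][O:9][CH2:7]1`. The step drawn here, read from left to right, is a 1,3-dipolar cycloaddition of a sulfine (a thiocarbonyl oxide) to an alkene. Partner A is `CC(C)/[CH:5]=[S+:6]/[O-:9]`, which bears C5, S6 and O9, and partner B is `[CH2:7]=[CH:4]OC(C)C`, which bears C4 and C7. The drawing can be read without any computing. C5 carries an isopropyl group and is bonded to S6, and S6 is bonded to O9. C4 carries the isopropoxy group and is doubly bonded to C7, a methylene end. The bonds C5-C4 and O9-C7 form, and the product holds a ring of five atoms: C4, C5, S6, O9 and C7.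

Everything beyond that had to be reasoned out. The forecaster reasoned that C5 would be the electrophilic end of partner A and O9 its nucleophilic end. It thought the alkoxy group would make C7 the nucleophilic end of partner B. The forecaster concluded that pairing C5 with C4 and O9 with C7 would be mismatched in polar terms. It reasoned that neither new bond should get a large head start. The forecaster expected both forming bonds to have similar lengths, with C5-C4 slightly the longer. It thought both partners reactive, and it expected the mismatch to keep the barrier from being low. The forecaster expected a central transition state with the new ring partly formed.

A sceptic wants the saddle point itself established before anything is read from it. The optimised structure has a single imaginary frequency of 480i cm-1. Does that motion involve the bonds in question? Of the stretching of the two forming bonds in the imaginary mode, C5-C4 makes up 48%.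

How far apart do the reacting atoms stand at that point? The first distance to ask for is the carbon-carbon one, and the calculation has C5-C4 at 2.15 Å at the transition state. The forecast of 2.25 Å for C5-C4 is 0.10 Å longer than the calculated value and counts as a hit. Across the ring, at the oxygen end, the optimised structure has O9-C7 at 2.10 Å. The forecast of 2.15 Å for O9-C7 is 0.05 Å longer than the calculated value and counts as a hit. For scale, the finished ring has C5-C4 at 1.54 Å at the product end of the path and O9-C7 at 1.41 Å.

What has to be known next is how much bond exists at those distances, and the charges are IAO charges and the bond orders are of Wiberg's kind, in the IAO basis, at B3LYP-D3(BJ)/def2-SVP. The new contacts show C5-C4 with a bond order of 0.42 at the transition state and O9-C7 with a bond order of 0.37. Inside the two partners the structure has C5-S6 with a bond order of 1.26, C4-C7 with a bond order of 1.43 and S6-O9 with a bond order of 1.12. Measured against the whole journey, C5-C4 stands at 42% of its change in bond order, and O9-C7 stands at 37% of its change in bond order. On average the two forming bonds stand at 40% of their change in bond order. The blind forecast that the transition state would be central does not hold: this is an early transition state.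

That leaves the price of reaching this geometry, and a price needs a convention. Here what follows is enthalpy at ωB97M-V/def2-TZVP on geometries from B3LYP-D3(BJ)/def2-SVP in the gas phase wherever nothing else is named, with each barrier counted from the complex of the two partners. What does each molecule pay to take on its saddle-point shape? The electronic distortion energy of partner B at B3LYP-D3(BJ)/def2-SVP in the gas phase, 11.0 kcal/mol, is smaller than that of partner A, 17.4 kcal/mol. And what does contact between the two return? The 17.4 kcal/mol of electronic energy to distort partner A, the 11.0 kcal/mol of electronic energy to distort partner B and the electronic interaction energy of -15.2 kcal/mol between them add up to the barrier of 13.2 kcal/mol in electronic energy above the separated molecules at B3LYP-D3(BJ)/def2-SVP in the gas phase.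

Is the ring worth the climb? Between its two ends the step carries a -22.3 kcal/mol reaction energy in enthalpy between the minima at the two ends of the path at ωB97M-V/def2-TZVP//B3LYP-D3(BJ)/def2-SVP in the gas phase. One question remains open, the height of the pass above the complex, and the calculation gives a barrier of 29.0 kcal/mol in enthalpy above the complex of the two partners at ωB97M-V/def2-TZVP//B3LYP-D3(BJ)/def2-SVP in the gas phase. The blind forecast of 18.0 kcal/mol for the barrier in enthalpy above the complex of the two partners at ωB97M-V/def2-TZVP//B3LYP-D3(BJ)/def2-SVP in the gas phase lies 11.0 kcal/mol under the calculated value.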